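Note to self on the furyl allyl vinyl ether `C=COC/C=C\c1ccco1` going to the aldehyde `C=C[C@@H](CC=O)c1ccco1`. On seeing the structures, the forecaster thought of a pericyclic shift running through a cyclic array of the reacting atoms, with no intermediate expected on the way. The labelled reaction is `c1coc(/[CH:8]=[CH:5]\[CH2:6][O:4][CH:2]=[CH2:9])c1>>c1coc([C@H:8]([CH2:9][CH:2]=[O:4])[CH:5]=[CH2:6])c1`. Read off the drawing: C9-C8 forms and O4-C6 breaks. C2-O4 rises to a double bond, and so does C6-C5. C9-C2 drops to a single bond, and C5-C8 does likewise. The furan ring hangs on C8, which is one end of the new bond. The transition state treated here has the reacting atoms in a ring of six atoms, in the boat shape.

How the forecast got to its barrier. The forecaster reasoned that a boat should cost more than a chair. It thought that the furyl group on C8 would stabilise the allyl part at the transition state, and that this would pull the barrier down. The forecaster argued that the cis alkene should make the boat penalty smaller than usual. The barrier guess was expected to come from balancing these three things.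

How it got to the geometry. The forecaster reasoned that the forming carbon-carbon distance should be rather long and the carbon-oxygen distance shorter though already stretched. It thought that oxygen would give up its bond more readily than carbon takes one on. The boat was expected to stretch the forming bond a bit further. The forecaster judged that both bonds would be about midway through their change, and it concluded that the transition state would be central.

Now the calculation, geometry to begin with. The reference points are O4-C6 measuring 1.42 Å at the reactant end of the path and C9-C8 measuring 1.54 Å at the product end of the path. The optimised saddle point has a single imaginary frequency of 338i cm-1, and it shows C9-C8 measuring 2.53 Å at the transition state. The forecast of 2.30 Å for C9-C8 came out 0.23 Å too short. The other reacting distance comes out as O4-C6 measuring 2.11 Å. For the breaking bond, the forecast of 1.95 Å for O4-C6 came out 0.16 Å too short.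

Next question: how far has each bond come? A convention for what comes next: charges are IAO charges and bond orders are Wiberg bond orders in the IAO basis, at B3LYP-D3(BJ)/def2-SVP. The saddle point carries a bond order of 0.25 for C9-C8 at the transition state and a bond order of 0.30 for O4-C6. In terms of progress, C9-C8 stands at 26% of its change in bond order, while O4-C6 stands at 69% of its change in bond order. Against the guess that both bonds would be about midway, C9-C8 falls short of midway and O4-C6 is past it. Also worth keeping: on average the two forming and breaking bonds stand at 47% of their change in bond order. On the position of the saddle point, the blind forecast that the transition state would be central holds: this is a central transition state.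

Finally the energies. Convention: unless something else is named, an energy here is an electronic energy at ωB97M-V/def2-TZVP on geometries from B3LYP-D3(BJ)/def2-SVP in the gas phase, and a barrier is counted from the reactant at its lowest located minimum. The step ends with a reaction energy of -13.4 kcal/mol in electronic energy between the separate, relaxed molecules of the two sides at ωB97M-V/def2-TZVP//B3LYP-D3(BJ)/def2-SVP in the gas phase. The functionals spread out for the climb: with the saddle point and the minima on both sides kept as optimised at B3LYP-D3(BJ)/def2-SVP, the barrier in electronic energy above the reactant at its lowest located minimum in the gas phase comes to 33.2 kcal/mol at B3LYP-D3(BJ)/def2-SVP, 31.8 kcal/mol at B3LYP-D3(BJ)/6-31G(d), 42.6 kcal/mol at M06-2X/def2-TZVP, 36.1 kcal/mol at PBE0-D3(BJ)/def2-TZVP and 40.8 kcal/mol at ωB97M-V/def2-TZVP. The blind forecast of 30.0 kcal/mol for the barrier in electronic energy above the reactant at its lowest located minimum at ωB97M-V/def2-TZVP//B3LYP-D3(BJ)/def2-SVP in the gas phase came out 10.8 kcal/mol too low.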